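On the left of `C[N:7]1Cc2n(c(oc2CC1)=O)C(NCCCCc1ccccc1)=O.C[CH2:4][Br:1]>>C[N@+:7]1([CH2:4]C)CCc2oc(=O)n(C(=O)NCCCCc3ccccc3)c2C1.[Br-:1]`, N7 carries a methyl group and two ring methylene groups, while C4 carries a methyl group and Br1. The chain that ends in a phenyl ring stands on another nitrogen of the substrate, and not on N7. On the right, N7 holds four carbon substituents and a formal positive charge, and Br1 stands alone as bromide with a negative charge. The bond N7-C4 forms and the bond C4-Br1 breaks.

What happens here is an SN2 attack on an alkyl halide by a tertiary amine.

How high is the barrier of this step, to which kind of energy does its number belong, and from which zero is it counted?

Throughout, gas-phase electronic energy is meant, counted from the separate molecules, except where stated. A neural network potential named OrbMol v2 gave the energies and geometries. The saddle point of this step comes out with a barrier of 25.5 kcal/mol, in electronic energy, above the isolated molecules. The path started from one initial conformer.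

What does that number become once the kind of energy changes? The treatment of low modes after Grimme gives each vibration an entropy between that of a harmonic oscillator and that of a free rotor, closer to the rotor the softer the vibration, while zero-point energy and enthalpy stay harmonic. Next comes a barrier of 39.5 kcal/mol, in free energy (low modes treated after Grimme, at 298 K and 1 atm), above the separate molecules. Put as a shift, the barrier measured from the separated molecules goes up by 14.0 kcal/mol once free energy takes the place of electronic energy.

From where is the barrier counted? The two partners can also be taken as one unit, and that gives a second zero. The saddle point then has a barrier of 29.6 kcal/mol, in electronic energy, above the complex of the two partners. Set side by side, from the complex of the two partners the electronic barrier is 4.1 kcal/mol higher than from the separated molecules. The counterpart for this zero is a barrier of 31.5 kcal/mol, in free energy, above the two partners' complex. The potential imitates ωB97M-V in def2-TZVPD.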